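How high is the barrier for `c1(ccc(F)cc1)/[N:7]=[CH:1]\c1cc(OC)c2CC(Oc2c1)(C)C.[C:5]([C@H]1[N:6](/[CH:3]=[CH:8]/C)CCC1)([OH:2])=O>>c1c([NH:7][C@H:1]([C@H:8](/[CH:3]=[N+:6]2\[C@@H](CCC2)[C:5](=O)[O-:2])C)c2cc3c(CC(C)(C)O3)c(OC)c2)ccc(c1)F`, and how long are the changing bonds at its transition state?

The forecaster pictured a compact cyclic arrangement from these structures alone, one in which the carboxylic acid would activate the imine. In kind, the step is an addition of a proline enamine to an imine.

Let us read the drawing together, one partner at a time. In the substrate, C1 is the imine carbon, doubly bonded to N7. C1 bears the ring with the methoxy group, and N7 bears the fluorophenyl ring. In the propanal proline enamine, C8 carries the methyl group and is doubly bonded to C3, and C3 is bonded to N6. The acid group sits on the ring that holds N6, with H2 on O2. Two bonds form and one breaks. In the product, C1-C8 and N7-H2 are new bonds, and H2-O2 is lost. C3-C8 falls to a single bond, N6-C3 becomes a double bond, and C1-N7 turns into a single bond. The product carries a positive charge on N6 and a negative charge on O2.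

Now take the reasoning on the height of the barrier, step by step. The forecaster judged the imine to be only a moderate electrophile. It reasoned that the methoxy and ring oxygens on the aryl group would reduce the electrophilicity (probably a mistake, as both are meta to the imine and cannot donate to it by resonance), while the fluoroaryl group should withdraw slightly. The forecaster argued that N7 would be a reasonable proton acceptor, and that protonation would drive the attack. In the gas phase, charge separation should be costly, so the proton would need to move early enough to neutralise the developing charge. The contact between the two large partners should offset much of the intrinsic barrier. At the saddle point, C1-C8 should be long, with the bond forming. The H2-O2 bond should be clearly stretched, and the proton should be shared in part with N7 and sit closer to oxygen.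

Now we can turn to the calculation. The origin of coordinates and energies is the neural network potential OrbMol v2. Values are gas-phase electronic energy, counted from the separate molecules.

How high is the step? The calculation finds a 6.6 kcal/mol barrier. The blind guess of 5.0 kcal/mol for the barrier came out 1.6 kcal/mol too low. The step as drawn carries a -8.3 kcal/mol reaction energy, between the separate, relaxed molecules of the two sides. A single starting conformer stands behind the barrier.

Next comes the geometry, beginning with the new carbon-carbon bond. The saddle point has C1-C8 at 2.26 Å at the saddle. The forecast of 2.05 Å for C1-C8 ended up 0.21 Å too short. Beside it stands C1-C8 measuring 1.60 Å in the path's last minimum.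

GFN2-xTB yielded the bond orders, of Wiberg's kind. The computed saddle point has C1-C8 with a bond order of 0.31 in the transition structure, next to C3-C8 with a bond order of 1.43 and N6-C3 with a bond order of 1.38. The imine bond and the acid group appear there with C1-N7 with a bond order of 1.33 and O2-C5 with a bond order of 1.45.

What about the proton? Its new bond to nitrogen shows N7-H2 with a bond order of 0.81 and N7-H2 measuring 1.04 Å at the saddle point. The product has N7-H2 of length 1.02 Å at the path's product end. Its old bond to oxygen has H2-O2 with a bond order of 0.08 at the transition state. In the reactant we find an H2-O2 length of 0.99 Å in the path's first minimum. The saddle point has an H2-O2 distance of 1.67 Å at the saddle. The guess of 1.15 Å for H2-O2 turned out 0.52 Å too short. The potential was fitted to ωB97M-V/def2-TZVPD. To agree with DFT on steps of this kind, the energy of the saddle point was lowered by three tenths of a kcal/mol. Zero-point energy is missing from the electronic energies, while a hydrogen moves in this step.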